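A: Take the groups on the reacting atoms as drawn: `O(c1c(N(C[CH:6]=[CH2:7])C(C)=O)[c:8]cc(C(NCC)=O)c1F)Cc1ccccc1>>c12c(c(F)c(C(=O)NCC)c[c:8]1[C@@H:6](CN2C(C)=O)[CH2:7])OCc1ccccc1`. C8 is a ring carbon with an open valence, and its ring neighbour carries the nitrogen. That nitrogen bears an acetyl group and the allyl group, whose alkene carbons are C6 and C7. The benzyloxy group sits on the next ring carbon, with the fluorine beyond it.

B: Which bonds change?

A: C6-C8 forms. C7-C6 drops to a single bond, and in the product C7 carries the open valence. The change drawn is a closure of a five-membered ring by an aryl radical on an allyl group.

B: What would one expect from the structures alone?

A: The forecaster reasoned that an aryl radical would be very reactive and its new carbon-carbon bond strong. It expected a strongly exothermic step with an early transition state. It thought the short tether should add a slight cost over an open addition of an aryl radical to a terminal alkene. It judged that the fluorine and amide groups should matter only modestly.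

B: And the forming bond?

A: The forecaster argued that an early transition state should leave it long, and that the ring constraint should keep it somewhat shorter than in open additions.

B: What does the saddle point show?

A: The optimised structure has C6-C8 measuring 2.29 Å in the transition structure. Next to it stands a C6-C8 distance of 1.53 Å at the end of the path. The blind guess of 2.28 Å for C6-C8 in the transition state was 0.01 Å too short.

B: And the alkene bond?

A: It shows a C7-C6 separation of 1.33 Å at the path's start, a C7-C6 distance of 1.35 Å at the transition state and a C7-C6 distance of 1.48 Å at the end of the path.

B: How high is the barrier?

A: Now for the energies: the scale is gas-phase electronic energy, from the minimum on the reactant side. The structures and energies were obtained with OrbMol v2 (a neural network potential). The closure has a barrier that comes to 2.4 kcal/mol. The blind guess of 6.0 kcal/mol for the barrier proved 3.6 kcal/mol too high. The barrier is that of one starting conformer.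

B: Where does the step end?

A: The closure comes with a reaction energy of -33.4 kcal/mol from start to end of the path. The potential aims to copy ωB97M-V with def2-TZVPD.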